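`FC(F)(F)[C:4]1=[C:1](C(F)(F)F)[C@:9]2(C3CC3)O[C@H:6]1[CH:7]=[CH:5]2`

C9-C5 and C6-C7 are the two bonds that have to break in `FC(F)(F)[C:4]1=[C:1](C(F)(F)F)[C@:9]2(C3CC3)O[C@H:6]1[CH:7]=[CH:5]2>>FC(F)(F)[c:4]1[c:1](C(F)(F)F)[c:9](C2CC2)o[cH:6]1.[CH:5]#[CH:7]`; no bond between atoms that stand apart in the reactant is drawn as forming. As drawn, from left to right, this step is a retro-Diels-Alder loss of an alkyne from a 7-oxanorbornadiene to a furan. The reactant is a bicycle of six ring carbons and one bridging oxygen. C9 and C6 are its two bridgeheads, and the oxygen links them directly. Two further links run between them, each of two carbons: C1 and C4 on the one side, C5 and C7 on the other. C9 bears a cyclopropyl group, and its three bonds within the bicycle go to the oxygen, C1 and C5. C6 bears a hydrogen, and its three ring bonds go to the oxygen, C4 and C7. C1 and C4 each carry a trifluoromethyl group and are joined by a double bond. C5 and C7 each carry a hydrogen and are joined by the other double bond of the bicycle. The six carbons form a six-membered ring, and the oxygen divides it into two five-membered rings, one holding C1 and C4, the other C5 and C7. Both bonds that break run from a bridgehead to the link that bears hydrogens alone, so this two-carbon unit leaves the bicycle as ethyne. C7-C5 rises to a triple bond. C9-C1 and C4-C6 each rise to a double bond, and C1-C4 drops to a single bond. The oxygen, C9, C1, C4 and C6 now make up the new furan ring, with the cyclopropyl group on C9, the trifluoromethyl groups on C1 and C4, and a hydrogen on C6. Both barriers count from the reactant at its lowest located minimum, at B3LYP-D3(BJ)/def2-SVP in the gas phase, with geometries and harmonic frequencies of that level; in this class one molecule passes through the saddle point. Zero-point energy is what a molecule's vibrations keep at absolute zero; a barrier takes in its change from starting point to saddle point. 35.4 kcal/mol in electronic energy, 32.3 kcal/mol with zero-point energy: a correction of -3.1 kcal/mol. 196 reactions of the class are counted: their median correction is -2.9 kcal/mol, and four of five run from -3.4 kcal/mol to -2.3 kcal/mol. Among these reactions a correction of -2.9 kcal/mol brought the electronic barrier to the one with zero-point energy, within a margin of 0.6 kcal/mol, in at least four cases in five. Here: 32.5 kcal/mol with the median correction, 32.3 kcal/mol by the calculation: 0.2 kcal/mol apart, inside the margin.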